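The forecaster in this case could see the structures, the bonds that change, the level of theory, the medium and what was asked, and it could see no number of the calculation: no energy, no length, no charge. The step, as drawn, is `CC(C)(C)c1cc[n:5]cc1.[CH2:9]1[O:7][O:2]1>>CC(C)(C)c1cc[n+:5]([O-:7])cc1.[CH2:9]=[O:2]`. As drawn, from left to right, this step is an oxidation of a pyridine at nitrogen to its N-oxide by a dioxirane. Partner A is `CC(C)(C)c1cc[n:5]cc1`, which bears N5, and partner B is `[CH2:9]1[O:7][O:2]1`, which bears O2, O7 and C9.

Partner A is a six-membered ring with one nitrogen, N5, and a tert-butyl group on the ring carbon opposite N5. Partner B is a three-membered ring of C9, O7 and O2, in which each oxygen is bonded to the other oxygen and to C9. On the product side O7 is bonded to N5 alone and bears a formal negative charge, N5 bears a formal positive charge, and C9 remains with O2 as a carbonyl group. Reading the two sides against each other, N5-O7 forms, O7-O2 breaks and O7-C9 breaks, while O2-C9 rises to a double bond. What the drawing leaves open is how high the climb is, how long the changing bonds are at the transition state, and what that transition state looks like.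

The forecaster judged N5 to be a good nucleophile and thought the tert-butyl group would improve it slightly. The forecaster reasoned that N5 would attack O7 and that O7-O2 would stretch and break as N5 came in. The forecaster thought that the oxygen-oxygen bond would be weak and that the products would be very stable. It concluded that the step should be strongly exothermic and that the barrier from the complex of the two partners should be eased by both factors. For the geometry, the forecaster expected the oxygen-oxygen bond to be stretched beyond its ring value. The forecaster reasoned that O7-C9 would lengthen only slightly from its ring value, since the force expelling O7 from carbon would come only once the carbonyl began to form. The forecaster reasoned that a clearly exothermic step with its bond breaking under way but incomplete should have a central transition state.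

In the calculation the saddle point has a single imaginary frequency of 441i cm-1, and the path runs in one stage. The ring of partner B enters the path with O7-O2 measuring 1.49 Å at the reactant end of the path, and the saddle point has O7-O2 measuring 1.94 Å at the transition state. The forecast of 1.85 Å for O7-O2 turned out 0.09 Å too short, which counts as a hit. The other ring bond to O7 enters with O7-C9 measuring 1.38 Å at the reactant end of the path, and the saddle point has O7-C9 measuring 1.45 Å at the transition state. The forecast of 1.46 Å for O7-C9 turned out 0.01 Å too long, which counts as a hit. The new bond to nitrogen comes in with N5-O7 measuring 1.78 Å, against N5-O7 measuring 1.27 Å at the product end of the path.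

The bond orders are of Wiberg's kind, in the IAO basis and the charges are IAO charges, at B3LYP-D3(BJ)/def2-SVP. The saddle point carries N5-O7 with a bond order of 0.51 at the transition state, O7-O2 with a bond order of 0.45 and O7-C9 with a bond order of 0.84. The remaining ring bond shows O2-C9 with a bond order of 1.19. In terms of progress, N5-O7 stands at 40% of its change in bond order, O7-O2 stands at 55% of its change in bond order and O7-C9 stands at 13% of its change in bond order. On average the three forming and breaking bonds stand at 36% of their change in bond order. The blind forecast that the transition state would be central does not hold: this is an early transition state.

Between the partners, partner A has given up 0.49 e of charge at the transition state, and partner B has taken up 0.49 e of charge at the transition state. At the atoms, the calculation places -0.29 e on N5 at the reactant end of the path and -0.01 e on N5 at the transition state. For the oxygen left on carbon it places -0.23 e on O2 at the reactant end of the path and -0.49 e on O2 at the transition state. The frontier orbitals of the partners offer two pairings, and the gap from the HOMO of partner B to the LUMO of partner A at B3LYP-D3(BJ)/def2-SVP, 6.9 eV, is larger than the gap from the HOMO of partner A to the LUMO of partner B at B3LYP-D3(BJ)/def2-SVP, 6.0 eV.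

What remains is the energy of the step. What follows is electronic energy at ωB97X-D/def2-SVP on geometries from B3LYP-D3(BJ)/def2-SVP in the gas phase, with each barrier counted from the complex of the two partners, wherever nothing else is named. On the split into distortion and interaction, the 1.6 kcal/mol of electronic energy to distort partner A, the 32.7 kcal/mol of electronic energy to distort partner B and the electronic interaction energy of -25.3 kcal/mol between them add up to the barrier of 9.0 kcal/mol in electronic energy above the separated molecules at B3LYP-D3(BJ)/def2-SVP in the gas phase. Over the whole step the calculation has a reaction energy of -30.1 kcal/mol at ωB97X-D/def2-SVP//B3LYP-D3(BJ)/def2-SVP in the gas phase, in electronic energy, between the minima at the two ends of the path. The climb of the step comes out as a 23.6 kcal/mol barrier at ωB97X-D/def2-SVP//B3LYP-D3(BJ)/def2-SVP in the gas phase, in electronic energy, above the complex of the two partners. The blind forecast of 14.0 kcal/mol for the barrier in electronic energy above the complex of the two partners at ωB97X-D/def2-SVP//B3LYP-D3(BJ)/def2-SVP in the gas phase turned out 9.6 kcal/mol too low.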